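Put yourself where the forecaster stood, with nothing in front of you but the structures: `CC1(C)CC[CH:7]([S@:8](C)=[O:6])[CH2:2]C1>>C[S:8][OH:6].CC1(C)CC[CH:7]=[CH:2]C1`. As drawn, from left to right, this step is a sulfoxide syn elimination. What comes to mind at that first look? The forecaster pictured O6 taking H2 from C2 in a cyclic transition state.

Now read the drawing for yourself. The ring of the reactant has six carbon atoms. S8 stands on C7 and bears a methyl group and O6. H2 stands on C2, the ring carbon next to C7. Two methyl groups share another ring carbon, and that carbon is none of the named atoms. As drawn, H2-O6 forms, H2-C2 and C7-S8 break, C2-C7 rises to a double bond, and S8-O6 drops to a single bond.

How hard should this be? The forecaster reasoned that H2 would have to lie syn to O6. It thought that this arrangement would cost the ring something. The forecaster reasoned that no group on C2 would make H2 more acidic. It concluded that the barrier should sit in the range of unactivated substrates. The forecaster assumed that an electronic energy would land somewhat above a free-energy estimate.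

And where should H2 stand at the saddle point? The forecaster expected H2-C2 to be clearly stretched. It reasoned that H2 would stand almost midway between C2 and O6. It expected H2 to lie slightly closer to O6, given the strong bond forming there. The forecaster concluded that a late break of C7-S8 and a hydrogen near its midpoint would make the transition state central overall.

Now to the calculation, and you begin at C2. The optimised reactant has an H2-C2 distance of 1.10 Å at the reactant end of the path, and the saddle point shows an H2-C2 distance of 1.33 Å at the transition state. The forecast of 1.33 Å for H2-C2 was exactly right, which counts as a hit. Look next at the other side of the migrating hydrogen. The path ends with an H2-O6 distance of 0.98 Å at the product end of the path, and the saddle point has an H2-O6 distance of 1.28 Å at the transition state. The forecast of 1.30 Å for H2-O6 was 0.02 Å too long, which counts as a hit. And the bond to sulfur? The computed path takes it from a C7-S8 distance of 1.87 Å at the reactant end of the path to a C7-S8 distance of 2.45 Å at the transition state. The same structure has an angle H2-C2-C7-S8 of -2° at the transition state.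

Lengths alone leave one question open, and it needs a definition: by bond order is meant the Wiberg bond order in the IAO basis, by charge the IAO charge, at B3LYP-D3(BJ)/def2-SVP. How far has each bond come at the saddle point? The calculation has a bond order of 0.41 for H2-O6 at the transition state, a bond order of 0.47 for H2-C2 and a bond order of 0.38 for C7-S8. The bond order of C7-S8 at the transition state, 0.38, is smaller than that of H2-C2, 0.47. C2-C7, drawn single on the left, shows a bond order of 1.35 for C2-C7 at the transition state. Set against their full change, these numbers come out like this: H2-O6 stands at 50% of its change in bond order, H2-C2 stands at 52% of its change in bond order and C7-S8 stands at 55% of its change in bond order. The three forming and breaking bonds have made 52% of their change in bond order on average, and the structure has a synchronicity of 0.98 at the transition state. The blind forecast that the transition state would be central holds: this is a central transition state. H2-O6, H2-C2 and C7-S8 are about equally far along at the transition state. Along the path the bonds change in one stage, and along the path H2-C2 and H2-O6 change together.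

What do the two atoms of the sulfinyl group carry meanwhile? S8 goes from 1.02 e on S8 at the reactant end of the path to 0.60 e on S8 at the transition state. O6 goes from -0.88 e on O6 at the reactant end of the path to -0.69 e on O6 at the transition state. The hydrogen in transit goes from 0.13 e on H2 at the reactant end of the path to 0.23 e on H2 at the transition state.

That leaves the energy, and you need the terms for it. Unless something else is named, an energy here is an electronic energy at ωB97X-D/def2-TZVP on geometries from B3LYP-D3(BJ)/def2-SVP in the gas phase and a barrier is counted from the reactant at its lowest located minimum. The step as drawn has a reaction energy that comes to 19.1 kcal/mol in electronic energy between the separate, relaxed molecules of the two sides at ωB97X-D/def2-TZVP//B3LYP-D3(BJ)/def2-SVP in the gas phase. And how high is the pass itself? The calculation arrives at a barrier that comes to 40.8 kcal/mol in electronic energy above the reactant at its lowest located minimum at ωB97X-D/def2-TZVP//B3LYP-D3(BJ)/def2-SVP in the gas phase. The blind forecast of 29.0 kcal/mol for the barrier in electronic energy above the reactant at its lowest located minimum at ωB97X-D/def2-TZVP//B3LYP-D3(BJ)/def2-SVP in the gas phase was 11.8 kcal/mol too low.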